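Groups at the reacting atoms, read off the drawing: `C[C:3](C)=[N+:8]=[N-:7].c1coc([C:2]#[CH:4])n1>>C[C:3]1(C)[N:8]=[N:7][C:2](c2ncco2)=[CH:4]1`. As drawn, from left to right, this step is a 1,3-dipolar cycloaddition of a diazo compound to an alkyne. On the left, the diazo compound `C[C:3](C)=[N+:8]=[N-:7]` carries two methyl groups on C3. C3 is double-bonded to N8, which bears the formal plus charge, and N7 at the end of the chain bears the formal minus charge. Its partner, the alkyne `[CH:4]#[C:2]c1ncco1`, has one hydrogen on C4, while C2 bears an oxazole ring, attached through the ring carbon bonded to both the ring oxygen and the ring nitrogen. On the right stands a single molecule, `C[C:3]1(C)[CH:4]=[C:2](c2ncco2)[N:7]=[N:8]1`, with a five-membered ring of C3, N8, N7, C2 and C4 and no formal charges. Two bonds are new: C3-C4 forms and N7-C2 forms. No bonded pair of atoms comes apart altogether. C3-N8 drops to a single bond, and C4-C2, a triple bond on the left, is drawn double in the ring. N8 and N7 stand side by side in the ring, joined by a double bond as drawn. C3 has four single bonds on the right: to its two methyl carbons, to N8 and to C4.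

The two levels differ in how the energy is computed, not in the structures: the geometries are those of B3LYP-D3(BJ)/def2-SVP; all energies are electronic energies in the gas phase; reaction energies are differences between the separate, relaxed molecules of the two sides. This step's reaction energy is -58.0 kcal/mol at M06-2X/def2-TZVP and -62.9 kcal/mol at ωB97M-V/def2-TZVP; that is a shift of -4.9 kcal/mol. In this class, with 479 steps counted, the median shift is -5.3 kcal/mol and eight of ten fall between -6.2 kcal/mol and -4.4 kcal/mol; this step, one of those counted, lies inside that span. For a further step of this class, take 5.3 kcal/mol off its reaction energy at M06-2X/def2-TZVP to estimate the one at ωB97M-V/def2-TZVP, with a margin of 0.9 kcal/mol (how far that span reaches from its median); such a margin covers the move from one level to the other and says nothing of the error left at the second. Applied to this step, the rule turns -58.0 kcal/mol into -63.3 kcal/mol (less 5.3 kcal/mol); the value computed at ωB97M-V/def2-TZVP is -62.9 kcal/mol; the difference, 0.4 kcal/mol, is inside the margin.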